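I start with the drawing: `N#Cc1ccc([C:2]#[N+:6][S-:1])cc1.C[C:4]#[C:8]Br>>C[c:4]1[c:2](-c2ccc(C#N)cc2)[n:6][s:1][c:8]1Br`. C2 carries an aryl ring, and that ring bears a cyano group. N6 stands next to C2 and holds the formal positive charge. S1 stands on N6 at the end of the chain and holds the formal negative charge. On the other molecule, C4 bears a methyl group and C8 bears a bromine. Two bonds form: C2-C4 and S1-C8. I commit to that pairing, because the product shows it. The product has a five-membered ring with nitrogen and sulfur side by side.

The step drawn here, read from left to right, is a 1,3-dipolar cycloaddition of a nitrile sulfide to an alkyne.

Before any number, I take the forecaster's line. The forecaster reasoned that the dipole was a soft high-energy species with a small frontier gap. It reasoned that such a dipole would add to alkynes readily. It expected neither partner to need much distortion. The forecaster thought that the cyano group would make C2 a better electrophile. For the energy of the whole step, the forecaster reasoned that a weak carbon-carbon pi bond and a carbon-nitrogen pi bond would be traded for two new single bonds. It expected the aromatic product ring to add stabilisation. The forecaster thought that consuming so unstable a dipole would release considerable energy. It expected a strongly downhill step.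

Now I want the height of the climb. The level is ωB97M-V/def2-TZVP//B3LYP-D3(BJ)/def2-SVP in the gas phase and the energies are given in electronic energy, unless something else is named; a barrier is counted from the separated molecules. For this saddle point the calculation finds a barrier in electronic energy above the separated molecules at ωB97M-V/def2-TZVP//B3LYP-D3(BJ)/def2-SVP in the gas phase that comes to 14.3 kcal/mol. The blind forecast of 12.0 kcal/mol for the barrier in electronic energy above the separated molecules at ωB97M-V/def2-TZVP//B3LYP-D3(BJ)/def2-SVP in the gas phase was 2.3 kcal/mol too low.

I keep the geometries and change only the method. The barrier in electronic energy above the separated molecules in the gas phase, always with the saddle point and the minima on both sides as optimised at B3LYP-D3(BJ)/def2-SVP, comes to 11.1 kcal/mol at B3LYP-D3(BJ)/def2-SVP, 20.2 kcal/mol at B3LYP/6-31G(d), 11.0 kcal/mol at B3LYP-D3(BJ)/6-31G(d), 11.1 kcal/mol at PBE0-D3(BJ)/def2-SVP and 14.3 kcal/mol at ωB97M-V/def2-TZVP. I take the shifts one at a time. In electronic energy in the gas phase, the change from B3LYP-D3(BJ)/def2-SVP to B3LYP/6-31G(d)//B3LYP-D3(BJ)/def2-SVP raises the barrier, counted from the separated molecules, by 9.0 kcal/mol. Next, in electronic energy in the gas phase, the change from B3LYP-D3(BJ)/def2-SVP to B3LYP-D3(BJ)/6-31G(d)//B3LYP-D3(BJ)/def2-SVP moves the barrier, counted from the separated molecules, by 0.1 kcal/mol, which counts as about the same. Then in electronic energy in the gas phase, the change from B3LYP-D3(BJ)/def2-SVP to PBE0-D3(BJ)/def2-SVP//B3LYP-D3(BJ)/def2-SVP moves the barrier, counted from the separated molecules, by 0.1 kcal/mol, which counts as about the same.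

The medium comes last. Going from the gas phase to a conductor-like polarizable continuum model of acetonitrile at B3LYP-D3(BJ)/def2-SVP, in electronic energy, raises the barrier, counted from the separated molecules, by 1.6 kcal/mol. A second model of that solvent comes next: going from the gas phase to the SMD (solvation model based on density) continuum model of acetonitrile at B3LYP-D3(BJ)/def2-SVP, in electronic energy, raises the barrier, counted from the separated molecules, by 2.0 kcal/mol. I turn to the other solvent: going from the gas phase to a conductor-like polarizable continuum model of toluene at B3LYP-D3(BJ)/def2-SVP, in electronic energy, moves the barrier, counted from the separated molecules, by 0.9 kcal/mol, which counts as about the same. Its second model completes the set: going from the gas phase to the SMD (solvation model based on density) continuum model of toluene at B3LYP-D3(BJ)/def2-SVP, in electronic energy, raises the barrier, counted from the separated molecules, by 2.0 kcal/mol.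

Where does the step lead? The path ends with a reaction energy in electronic energy between the minima at the two ends of the path at ωB97M-V/def2-TZVP//B3LYP-D3(BJ)/def2-SVP in the gas phase that comes to -83.6 kcal/mol. I also note a reaction energy in electronic energy between the minima at the two ends of the path at B3LYP-D3(BJ)/def2-SVP in the gas phase that comes to -73.7 kcal/mol. I finish with a reaction energy in electronic energy between the separate, relaxed molecules of the two sides at ωB97M-V/def2-TZVP//B3LYP-D3(BJ)/def2-SVP in the gas phase that comes to -89.4 kcal/mol. The blind forecast of -55.0 kcal/mol for the reaction energy in electronic energy between the separate, relaxed molecules of the two sides at ωB97M-V/def2-TZVP//B3LYP-D3(BJ)/def2-SVP in the gas phase was 34.4 kcal/mol too high.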